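How high is the barrier when this ring folds out of its resting shape? Here is the molecule I am working from: `C(/[NH:6][C@@H:5]1[CH2:4][CH2:1][C@@H:8]([OH:7])[CH2:3][CH2:2]1)=C1/C(=O)c2cccc(c2N(C1=O)CCCC)C`. Behind both geometries and energies stands OrbMol v2, which is a neural network potential. The moving part is the ring C5-C2-C3-C8-C1-C4, and everything else rides along on it. What happens here is a cyclohexane ring leaving its chair. C5 and C8 sit across the ring from each other, joined by the edges C2-C3 and C4-C1, and the other ring atoms are plain methylene carbons. C5 carries N6, an amine nitrogen that leads through a vinyl carbon into the exocyclic double bond of a fused bicyclic dione. That dione has a butyl chain on its ring nitrogen and a methyl group on its benzene ring. C8 carries O7, the oxygen of a hydroxyl group. The drawing leaves a few things open. Where do N6 and O7 stand before anything moves? What shape does the ring reach at the end of the step? How much pucker does it carry along the way? In the chair, N6 on C5 is equatorial and O7 on C8 is equatorial. From the chair the ring goes over to a twist-boat. At the transition state the ring's puckering amplitude comes to 0.60 Å; it is 0.57 Å in the chair and 0.78 Å in the twist-boat. The potential was built to copy ωB97M-V in def2-TZVPD. Now for the energies. The measure is gas-phase electronic energy, from the starting minimum. The ring makes a climb of 11.6 kcal/mol to the saddle point. The path began from a single initial conformer. The step ends 6.3 kcal/mol above its start. The ring then faces a return barrier of 5.3 kcal/mol. The step ends short of the inverted chair, which was not calculated.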